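What does this beta-lactone do when its ring comes apart, and what barrier belongs to that step?

Start with the groups around the ring, in the step as drawn: `CC(=O)[C@H:3]1[C:8](=O)[O:7][C:1]1=C(C)C>>CC(=O)[CH:3]=[C:8]=O.CC(C)=[C:1]=[O:7]`. C3 bears one hydrogen and an acetyl group, and C1 bears a double bond to a carbon that carries two methyl groups. As drawn, from left to right, this step is a [2+2] cycloreversion of a 4-alkylidene beta-lactone to two ketenes.

Now take the reactant atom by atom. Its ring has four members: three carbons and one oxygen. Going round it, C3 is bonded to C8, C8 to O7, O7 to C1, and C1 back to C3. C8 is the carbonyl carbon of the lactone, and its doubly bonded oxygen stands outside the ring. O7 is the ring oxygen, singly bonded to both of its neighbours. C1 carries no hydrogen, and its double bond to the dimethyl-substituted carbon also lies outside the ring. C3 is the one stereocentre of the reactant.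

Two bonds of the ring break: C3-C1 and C8-O7. These two share no atom. Each of the other two ring bonds gains a bond order: C3-C8 rises to a double bond, and O7-C1 rises to a double bond. The one molecule becomes two. In `CC(=O)[CH:3]=[C:8]=O`, C3 keeps its hydrogen and its acetyl group and is doubly bonded to C8, which also keeps its double bond to its own oxygen. In `CC(C)=[C:1]=[O:7]`, C1 holds its double bond to the dimethyl-substituted carbon and has a new double bond to O7.

Both barriers are electronic energies in the gas phase, counted from the reactant at its lowest located minimum, on geometries from B3LYP-D3(BJ)/def2-SVP. The barrier of this step: 49.0 kcal/mol at B3LYP-D3(BJ)/def2-SVP; 45.7 kcal/mol at B3LYP-D3(BJ)/def2-TZVP; the move, -3.3 kcal/mol. Of its class 55 steps are computed alike: for them that move has a median of -4.1 kcal/mol, and eight of ten lie between -4.4 kcal/mol and -3.4 kcal/mol: this step lies over the upper end of that span. What to allow for on a next step of this class computed alike: 0.7 kcal/mol around the barrier at B3LYP-D3(BJ)/def2-SVP with the class's median added, as in eight of ten or more of these steps. For this step the sum did not come within the allowance: 44.9 kcal/mol, 0.8 kcal/mol from its barrier at B3LYP-D3(BJ)/def2-TZVP; taken as it is, the barrier at B3LYP-D3(BJ)/def2-SVP misses that at B3LYP-D3(BJ)/def2-TZVP by 3.3 kcal/mol; this step is one of the 55 steps counted. This step's barrier is better taken from ωB97M-V/def2-TZVP, which on the same geometries gives 53.1 kcal/mol.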